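I start with the drawing: `C[c:5]1[n:2][n:3][n:4](-c2ccc(-c3ccoc3)cc2)[n:8]1>>C[C:5]#[N+:8][N-:4]c1ccc(-c2ccoc2)cc1.[N:2]#[N:3]`. A methyl group sits on C5. N4 carries a phenyl ring, and that phenyl ring bears a furan ring at its para position. The tetrazole ring has five atoms, one carbon and four nitrogens. N2 and N3 stand side by side between C5 and N4. N8 closes the ring on the other side, bonded to both C5 and N4.

The step drawn here, read from left to right, is a loss of dinitrogen from a 2,5-disubstituted tetrazole to a nitrile imine.

Now the bonds. C5-N2 breaks. N4-N3 breaks. That opens the ring at two places, and the five-membered ring is gone. The pair N2 and N3 leaves as dinitrogen. N3-N2 is drawn as a ring bond on the left and as a triple bond on the right. The remaining fragment is an open chain: the methyl group on C5, then N8, then N4 with its phenyl ring. C5-N8 is drawn as a triple bond in that chain. N8 carries a formal plus charge and N4 a formal minus charge. The furan ring and the methyl group stay as drawn.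

That is all I can read from the structures. The height of the barrier is a matter for the calculation. The saddle point and the minima on both sides were optimised at B3LYP-D3(BJ)/def2-SVP. Every other level here is a single point on those structures. Energies are given in electronic energy at B3LYP-D3(BJ)/def2-SVP in the gas phase, unless something else is named, and a barrier is counted from the minimum at the reactant end of the path.

My questions are plain. Which way does each of the other three levels shift the barrier, and by how much? How high is the barrier at each level? What is the reaction energy at each level?

I take the shifts before the barriers. I begin with the two levels that share a functional, then I go to the third. Set against B3LYP-D3(BJ)/def2-SVP, PBE0-D3(BJ)/def2-SVP//B3LYP-D3(BJ)/def2-SVP raises the barrier, counted from the minimum at the reactant end of the path, by 8.5 kcal/mol, both in electronic energy in the gas phase. Next, the same functional with the other basis set. Set against B3LYP-D3(BJ)/def2-SVP, PBE0-D3(BJ)/def2-TZVP//B3LYP-D3(BJ)/def2-SVP raises the barrier, counted from the minimum at the reactant end of the path, by 6.3 kcal/mol, both in electronic energy in the gas phase. Now the remaining level. Set against B3LYP-D3(BJ)/def2-SVP, ωB97X-D/def2-SVP//B3LYP-D3(BJ)/def2-SVP raises the barrier, counted from the minimum at the reactant end of the path, by 10.8 kcal/mol, both in electronic energy in the gas phase.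

Now the barriers themselves, starting from the level of the structures and keeping the same order. Keeping the structures of the saddle point and of the minima on both sides as B3LYP-D3(BJ)/def2-SVP gave them, the barrier in electronic energy above the minimum at the reactant end of the path in the gas phase is 39.1 kcal/mol at B3LYP-D3(BJ)/def2-SVP, 47.6 kcal/mol at PBE0-D3(BJ)/def2-SVP, 45.4 kcal/mol at PBE0-D3(BJ)/def2-TZVP and 49.9 kcal/mol at ωB97X-D/def2-SVP.

The reaction energies remain, and I keep the same order for them. The calculation starts with a reaction energy of 18.5 kcal/mol in electronic energy between the minima at the two ends of the path at B3LYP-D3(BJ)/def2-SVP in the gas phase. Next stands a reaction energy of 28.5 kcal/mol in electronic energy between the minima at the two ends of the path at PBE0-D3(BJ)/def2-SVP//B3LYP-D3(BJ)/def2-SVP in the gas phase. Then comes a reaction energy of 25.0 kcal/mol in electronic energy between the minima at the two ends of the path at PBE0-D3(BJ)/def2-TZVP//B3LYP-D3(BJ)/def2-SVP in the gas phase. Last I note a reaction energy of 25.9 kcal/mol in electronic energy between the minima at the two ends of the path at ωB97X-D/def2-SVP//B3LYP-D3(BJ)/def2-SVP in the gas phase. Outside that comparison, ωB97M-V/def2-TZVP, which benchmarks usually find more accurate, gives this step a reaction energy of +20.5 kcal/mol on the same geometries. ωB97M-V/def2-TZVP also gives this step a barrier of 46.9 kcal/mol, though it may overshoot there.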